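`CC(C)/[CH:8]=[S+:1]/[O-:4].C[C:7](C)=[CH:2]C=O>>CC(C)[C@@H:8]1[S:1][O:4][C@H:2](C=O)[C:7]1(C)C`

`CC(C)/[CH:8]=[S+:1]/[O-:4].C[C:7](C)=[CH:2]C(F)F>>CC(C)[C@@H:8]1[S:1][O:4][C@H:2](C(F)F)[C:7]1(C)C`

The two reactions drawn here belong to one class: read from left to right, each is a 1,3-dipolar cycloaddition of a sulfine (a thiocarbonyl oxide) to an alkene.

The sulfine is the same molecule in the formyl member and in the difluoromethyl member. Its carbon C8 bears an isopropyl group and one hydrogen and is double-bonded to the sulfur S1, which in turn carries the oxygen O4; as drawn, S1 has a positive formal charge and O4 a negative one. The alkene partner in each member has a double bond between C7 and C2, with two methyl groups on C7 and one hydrogen on C2. In both members two new bonds form, C8-C7 and O4-C2, and no bond breaks as drawn. C8-S1 drops to a single bond, and C7-C2 drops to a single bond. The one group that differs stands on C2: a formyl group in the formyl member, a difluoromethyl group in the difluoromethyl member. C2 is an atom that gains a bond, so the changed group sits directly on a reacting atom. Each product is a saturated ring of five atoms, running through C8, S1, O4, C2 and C7, with the isopropyl group on C8, the two methyl groups on C7 and the changed group on C2.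

Each structure is the one optimised at B3LYP-D3(BJ)/def2-SVP, whatever the level of its energy; gaps of 1.0 kcal/mol or less are left uncalled; either member's barrier starts from the separated molecules; electronic energy and the gas phase apply to every barrier here. The barriers at B3LYP-D3(BJ)/def2-SVP are 12.5 kcal/mol for the formyl member and 8.9 kcal/mol for the difluoromethyl member; between the two lies a gap of 3.6 kcal/mol, the difluoromethyl member being the lower. The formyl member comes to a barrier of 23.0 kcal/mol at ωB97M-V/def2-TZVP, the difluoromethyl member to one of 21.7 kcal/mol, a gap of 1.3 kcal/mol with the difluoromethyl member as the lower. Between B3LYP-D3(BJ)/def2-SVP and ωB97M-V/def2-TZVP the two barriers move by +10.5 kcal/mol (the formyl member) and +12.8 kcal/mol (the difluoromethyl member); taken as the difluoromethyl member's barrier less the formyl member's, the gap is -3.6 kcal/mol at B3LYP-D3(BJ)/def2-SVP and -1.3 kcal/mol at ωB97M-V/def2-TZVP, a move of 2.3 kcal/mol. With 435 pairs of 354 reactions of this class counted, a gap moves by 0.7 kcal/mol in the median where a barrier moves by 11.6 kcal/mol (sizes alone), and by 1.1 kcal/mol or less in eight pairs of ten; 296 of the pairs have a gap that is called at B3LYP-D3(BJ)/def2-SVP: at ωB97M-V/def2-TZVP the order is kept in 248 of these, turned round in none and too close to call in 48; this pair is one of those counted. When a further pair of the class is taken up, what the gap is at B3LYP-D3(BJ)/def2-SVP serves as the estimate at ωB97M-V/def2-TZVP, and eight of ten stay within 1.1 kcal/mol of that; against a gap's 0.7 kcal/mol, a barrier's own median move is 11.6 kcal/mol: twice as much or more; how true either level is lies outside these numbers. Worked on this pair: a move of 2.3 kcal/mol, beyond the allowance of 1.1 kcal/mol; the difluoromethyl member has the lower barrier at B3LYP-D3(BJ)/def2-SVP and at ωB97M-V/def2-TZVP alike: the order holds.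

How often such an estimate holds was counted on some computed cases of the class; for further cases it may hold less often.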